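`Clc1cccc([C@@H:5]([CH:8]=[CH2:4])[S:3][C:6]#[N:7])c1`

Six atoms make up the ring in which the bonds change: C4, C8, C5, S3, C6 and N7. The reaction as drawn is `Clc1cccc([C@@H:5]([CH:8]=[CH2:4])[S:3][C:6]#[N:7])c1>>Clc1cccc(/[CH:5]=[CH:8]\[CH2:4][N:7]=[C:6]=[S:3])c1`. As drawn, from left to right, this step is a [3,3]-sigmatropic rearrangement of an allylic cyanate or thiocyanate to an isocyanate or isothiocyanate.

On the left, C5 carries the chlorophenyl ring and is bonded to both S3 and C8. C8 is doubly bonded to the end carbon C4, and S3 holds the cyano group, with C6 triple-bonded to N7. On the right, N7 is bonded to C4, C6 stands between N7 and S3 as the middle carbon of the isothiocyanate group, and C5 has no bond to sulfur. Reading across the two drawings, N7-C4 is the new bond and S3-C5 is the bond that is lost. Around the ring the drawn bonds shift as well: C5-C8 rises to a double bond, C8-C4 drops to a single bond, C6-S3 rises to a double bond, and the triple bond N7-C6 becomes a double bond. The chlorophenyl ring stays attached to C5 on both sides, outside the ring of reacting atoms.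

The two bonds to follow are N7-C4 and S3-C5. I will follow their lengths and their bond orders, and by bond order is meant the Wiberg bond order in the IAO basis. For the energies, the level here is B3LYP-D3(BJ)/def2-SVP in the gas phase and the kind of energy electronic energy, save where another is named; a barrier is measured from the minimum at the reactant end of the path.

Look at the gap between N7 and C4 and at the bond S3-C5: 50% of the way along the stretch of the path in which the bonds change the electronic energy at B3LYP-D3(BJ)/def2-SVP in the gas phase lies 15.2 kcal/mol above the minimum at the reactant end of the path; N7-C4 measures 2.32 Å (bond order 0.20), S3-C5 measures 2.64 Å (0.31). Where does the transition state lie? The transition state is reached at 54% of the stretch of the path in which the bonds change. And how far have the bond changes come there? Judged by how far the bond changes have come at the transition state, 47% on average (under 40% early, over 60% late), the transition state is central; the per cent of the stretch says where it lies on the way, which is another measure. How high is the barrier there? The calculation gives a barrier of 15.3 kcal/mol in electronic energy above the minimum at the reactant end of the path at B3LYP-D3(BJ)/def2-SVP in the gas phase. Beside it stands a barrier of 25.6 kcal/mol in electronic energy above the minimum at the reactant end of the path at ωB97M-V/def2-TZVP//B3LYP-D3(BJ)/def2-SVP in the gas phase.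

Do S3-C5 and N7-C4 change together, or one after the other? Along the path N7-C4 lags behind S3-C5. Counted bond by bond, S3-C5 is half changed at 36% of the stretch of the path in which the bonds change, and N7-C4 is half changed at 70% of that stretch.

Then N7-C4 and S3-C5 once more: 97% of the way along the stretch of the path in which the bonds change the electronic energy at B3LYP-D3(BJ)/def2-SVP in the gas phase lies 1.9 kcal/mol below the minimum at the reactant end of the path; N7-C4 measures 1.51 Å (bond order 0.89), S3-C5 measures 3.05 Å (0.02). At 97% of that stretch the path is not yet at its end: the energy there lies 13.0 kcal/mol above the minimum at the product end of the path. The step has a reaction energy of -14.9 kcal/mol in electronic energy between the minima at the two ends of the path at B3LYP-D3(BJ)/def2-SVP in the gas phase. B3LYP-D3(BJ)/def2-SVP puts this step's reaction energy too low: on the same geometries ωB97M-V/def2-TZVP gives -6.3 kcal/mol.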